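Begin with what the drawing holds: `COC(=O)c1cccc[c:8]1[O:3][C:2](C)=[S:1]>>COC(=O)c1cccc[c:8]1[S:1][C:2](C)=[O:3]`. C8 is a carbon of a benzene ring, and the ring carbon next to it carries a methyl ester group. O3 stands on C8 and links the ring to C2. C2 bears a methyl group and is doubly bonded to S1.

As drawn, from left to right, this step is a 1,3 shift of an aryl group from oxygen to sulfur in O-aryl thiono compounds.

What must change can be read by setting the two sides against each other. C8-S1 forms and C8-O3 breaks. On the right-hand side, O3 is doubly bonded to C2 and S1 is singly bonded to it: O3-C2 rises to a double bond, and C2-S1 drops to a single bond. That is bookkeeping and nothing more. The drawing leaves several things open, and each has to be asked in turn.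

Is there an intermediate between the two ends? In the calculation, the path runs in one stage.

What, then, does the transition state look like, and how long are the two bonds at C8 there? The optimised structure has lengths of 2.22 Å for C8-S1 and 1.82 Å for C8-O3 at the transition state. These lengths mean little without a reference. The reactant has a C8-O3 distance of 1.38 Å at the reactant end of the path, and the product has a C8-S1 distance of 1.78 Å at the product end of the path.

How far has each bond come on its way? A length cannot be read as progress, so a measure of bonding is needed. For what follows, by bond order is meant the Wiberg bond order in the IAO basis, by charge the IAO charge, at B3LYP-D3(BJ)/def2-SVP. The transition state has C8-S1 with a bond order of 0.59 at the transition state and C8-O3 with a bond order of 0.48. As for progress, C8-S1 has covered 57% of the way to its product bond order, and C8-O3 has covered 51% of the way to its product bond order. On average the two forming and breaking bonds stand at 54% of their change in bond order. Where does that place the transition state between reactant and product? Computed from the path, the saddle point is central.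

What of the two bonds at C2, which the drawing also alters? The structure there shows O3-C2 with a bond order of 1.47 at the transition state and C2-S1 with a bond order of 1.37.

Which atoms carry the charge while the ring carbon passes from one neighbour to the other? S1 has a charge of -0.15 e on S1 at the reactant end of the path, set beside a charge of 0.02 e on S1 at the transition state. O3 has a charge of -0.27 e on O3 at the reactant end of the path, set beside a charge of -0.33 e on O3 at the transition state.

Only now comes the energy, and its terms have to be clear. Unless something else is named, barriers are counted from the minimum at the reactant end of the path and given in free energy (low modes after Grimme, 1 M), in the gas phase, at ωB97X-D/def2-SVP//B3LYP-D3(BJ)/def2-SVP.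

What does it cost to reach this transition state? The calculation gives a 41.3 kcal/mol barrier at ωB97X-D/def2-SVP//B3LYP-D3(BJ)/def2-SVP in the gas phase, in free energy (low modes after Grimme, 1 M), above the minimum at the reactant end of the path.

And where does the step end? It closes with a -8.9 kcal/mol reaction energy at ωB97X-D/def2-SVP//B3LYP-D3(BJ)/def2-SVP in the gas phase, in free energy (low modes after Grimme, 1 M), between the minima at the two ends of the path.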